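The step `Fc1ccc([C:7](=[O:4])[N-:6][N+:2]#[C:8]c2ccccc2)cc1>>Fc1ccc(-[c:7]2[o:4][c:8](-c3ccccc3)[n:2][n:6]2)cc1` has one bond to make, C8-O4, and none is drawn as breaking. O4 is the carbonyl oxygen on C7, which also carries the fluorophenyl ring. C8 carries the phenyl ring and is joined to N2 by a triple bond. N6 bears the formal negative charge and N2 the formal positive charge. The chain O4, C7, N6, N2, C8 closes on itself when its two ends meet. Beside the new bond, C7-O4 drops to a single bond and N6-C7 gains double-bond character, while the drawn triple bond C8-N2 drops to a double bond as it becomes part of the ring. The product holds a five-membered ring and carries no formal charges.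

The step drawn here, read from left to right, is a ring closure of an N-acyl nitrile imine to a 1,3,4-oxadiazole.

How high is the climb to the saddle point, and does that height depend on the kind of energy quoted? Any answer needs a convention. Barriers are counted from the reactant at its lowest located minimum; unless something else is named they are given in electronic energy, in the gas phase, at ωB97M-V/def2-TZVP//B3LYP-D3(BJ)/def2-SVP. The ring closure has a barrier in electronic energy above the reactant at its lowest located minimum at ωB97M-V/def2-TZVP//B3LYP-D3(BJ)/def2-SVP in the gas phase that comes to 5.2 kcal/mol.

Does the zero-point term alter that figure? With it, the same saddle point has a barrier in electronic energy with zero-point energy above the reactant at its lowest located minimum at ωB97M-V/def2-TZVP//B3LYP-D3(BJ)/def2-SVP in the gas phase that comes to 4.8 kcal/mol.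

And the enthalpy? For this quantity, the calculation finds a barrier in enthalpy above the reactant at its lowest located minimum at ωB97M-V/def2-TZVP//B3LYP-D3(BJ)/def2-SVP in the gas phase that comes to 4.2 kcal/mol.

What happens on the way to free energy? The free energy of activation is the difference in Gibbs free energy between the saddle point and the reactant, the quantity that sets the rate of a step. The ring closure now has a barrier in free energy (harmonic, 1 atm) above the reactant at its lowest located minimum at ωB97M-V/def2-TZVP//B3LYP-D3(BJ)/def2-SVP in the gas phase that comes to 5.9 kcal/mol.

Does the treatment of the low modes count? Next comes a barrier in free energy (low modes after Grimme, 1 atm) above the reactant at its lowest located minimum at ωB97M-V/def2-TZVP//B3LYP-D3(BJ)/def2-SVP in the gas phase that comes to 5.6 kcal/mol.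

Does the standard state count as well? For the harmonic treatment, the step has a barrier in free energy (harmonic, 1 M) above the reactant at its lowest located minimum at ωB97M-V/def2-TZVP//B3LYP-D3(BJ)/def2-SVP in the gas phase that comes to 5.9 kcal/mol. For the Grimme treatment, it has a barrier in free energy (low modes after Grimme, 1 M) above the reactant at its lowest located minimum at ωB97M-V/def2-TZVP//B3LYP-D3(BJ)/def2-SVP in the gas phase that comes to 5.6 kcal/mol. Going from electronic energy to free energy (low modes after Grimme, 1 M) at B3LYP-D3(BJ)/def2-SVP in the gas phase moves the barrier, counted from the reactant at its lowest located minimum, by 0.3 kcal/mol, which counts as about the same.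

Where does the step lead? The path has a reaction energy in electronic energy between the minima at the two ends of the path at B3LYP-D3(BJ)/def2-SVP in the gas phase that comes to -31.5 kcal/mol. The ring closure has a reaction energy in electronic energy between the minima at the two ends of the path at ωB97M-V/def2-TZVP//B3LYP-D3(BJ)/def2-SVP in the gas phase that comes to -40.0 kcal/mol.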